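`OC[C:9](COC/[CH:5]=[CH:2]/[CH:3]=[CH2:7])=[CH2:8]`

Question: when the structures of this step stay as they are and the level of theory is exchanged, what becomes of its barrier?

The bonds to be made are C7-C8 and C5-C9, and none has to be broken outright, in the step `OC[C:9](COC/[CH:5]=[CH:2]/[CH:3]=[CH2:7])=[CH2:8]>>OC[C@@:9]12COC[C@@H:5]1[CH:2]=[CH:3][CH2:7][CH2:8]2`. In the drawing, C3-C2 rises to a double bond, while C7-C3, C2-C5 and C8-C9 each drop to a single bond. The reactant holds the diene C5, C2, C3, C7. The double bond C8-C9 is tied to C5 by a chain of two methylene groups around an ether oxygen, and C9 also carries a hydroxymethyl group. The product has a six-membered carbon ring, C5, C2, C3, C7, C8 and C9, which shares C5-C9 with a five-membered ring holding the oxygen.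

The step drawn here, read from left to right, is an intramolecular Diels-Alder reaction.

The saddle point and the minima on both sides were optimised at B3LYP-D3(BJ)/def2-SVP in gas phase, and the shape of this transition state is cis. Every other level is a single point on those structures. How high is the barrier at the level of the structures? What does each other level do to it, in which direction and by how much?

Here the level is B3LYP-D3(BJ)/def2-SVP in the gas phase, energies are told in electronic energy and a barrier is measured from the reactant at its lowest located minimum, save where something else is named.

Take the names in turn, one functional after another, and within each one basis set after another. Set against B3LYP-D3(BJ)/def2-SVP, B3LYP/6-31G(d)//B3LYP-D3(BJ)/def2-SVP raises the barrier, counted from the reactant at its lowest located minimum, by 6.7 kcal/mol; both barriers are in electronic energy in the gas phase. With that functional on the other basis set, set against B3LYP-D3(BJ)/def2-SVP, B3LYP/def2-SVP//B3LYP-D3(BJ)/def2-SVP raises the barrier, counted from the reactant at its lowest located minimum, by 6.8 kcal/mol; both barriers are in electronic energy in the gas phase. A second functional comes next, on its first basis set: set against B3LYP-D3(BJ)/def2-SVP, M06-2X/6-311+G(d,p)//B3LYP-D3(BJ)/def2-SVP raises the barrier, counted from the reactant at its lowest located minimum, by 3.7 kcal/mol; both barriers are in electronic energy in the gas phase. On its other basis set, set against B3LYP-D3(BJ)/def2-SVP, M06-2X/6-31G(d)//B3LYP-D3(BJ)/def2-SVP raises the barrier, counted from the reactant at its lowest located minimum, by 1.8 kcal/mol; both barriers are in electronic energy in the gas phase. The third functional remains: set against B3LYP-D3(BJ)/def2-SVP, PBE0-D3(BJ)/def2-SVP//B3LYP-D3(BJ)/def2-SVP lowers the barrier, counted from the reactant at its lowest located minimum, by 2.6 kcal/mol; both barriers are in electronic energy in the gas phase.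

Now the barriers themselves, in the same order. Keeping the structures of the saddle point and of the minima on both sides as B3LYP-D3(BJ)/def2-SVP gave them, the barrier in electronic energy above the reactant at its lowest located minimum in the gas phase is 20.3 kcal/mol at B3LYP-D3(BJ)/def2-SVP, 27.0 kcal/mol at B3LYP/6-31G(d), 27.1 kcal/mol at B3LYP/def2-SVP, 24.0 kcal/mol at M06-2X/6-311+G(d,p), 22.1 kcal/mol at M06-2X/6-31G(d) and 17.7 kcal/mol at PBE0-D3(BJ)/def2-SVP.

The far end of the step remains: what reaction energy does each level assign to the product? The structures' own level has a reaction energy of -36.1 kcal/mol at B3LYP-D3(BJ)/def2-SVP in the gas phase, in electronic energy, between the reactant and the product, each at its lowest located minimum. The first single point brings a reaction energy of -30.5 kcal/mol at B3LYP/6-31G(d)//B3LYP-D3(BJ)/def2-SVP in the gas phase, in electronic energy, between the reactant and the product, each at its lowest located minimum. Next stands a reaction energy of -30.7 kcal/mol at B3LYP/def2-SVP//B3LYP-D3(BJ)/def2-SVP in the gas phase, in electronic energy, between the reactant and the product, each at its lowest located minimum. The second functional has a reaction energy of -38.5 kcal/mol at M06-2X/6-311+G(d,p)//B3LYP-D3(BJ)/def2-SVP in the gas phase, in electronic energy, between the reactant and the product, each at its lowest located minimum. Its other basis set has a reaction energy of -42.5 kcal/mol at M06-2X/6-31G(d)//B3LYP-D3(BJ)/def2-SVP in the gas phase, in electronic energy, between the reactant and the product, each at its lowest located minimum. The third functional closes the series with a reaction energy of -47.4 kcal/mol at PBE0-D3(BJ)/def2-SVP//B3LYP-D3(BJ)/def2-SVP in the gas phase, in electronic energy, between the reactant and the product, each at its lowest located minimum.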